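Both paths start from the same two molecules, the azide `Fc1ccc([N:6]=[N+:8]=[N-:7])cc1` and the alkyne `C1COC(C[C:9]#[CH:5])O1`. The azide is a chain of three nitrogens: N6 carries the fluorophenyl ring, N8 stands in the middle, and N7 is the bare end. The alkyne has two carbons joined by the triple bond: C5 carries a hydrogen, and C9 carries the methylene group with the two-oxygen ring on it. In both paths the three nitrogens and the two alkyne carbons join into a ring of five atoms. Two new nitrogen-carbon bonds form, N8 gets no new bond, and C5 and C9 stay joined to each other.

A chemist making this ring cares about one thing: where the side chain lands. That is the fork. The substituted carbon at terminal nitrogen path is `Fc1ccc([N:6]=[N+:8]=[N-:7])cc1.C1COC(C[C:9]#[CH:5])O1>>Fc1ccc(-[n:6]2[n:8][n:7][c:9](CC3OCCO3)[cH:5]2)cc1`. Here N6-C5 forms and N7-C9 forms, and the product is `Fc1ccc(-n2cc(CC3OCCO3)nn2)cc1`, with the side-chain carbon bonded to the bare end of the azide. The substituted carbon at substituted nitrogen path is `Fc1ccc([N:6]=[N+:8]=[N-:7])cc1.C1COC(C[C:9]#[CH:5])O1>>Fc1ccc(-[n:6]2[n:8][n:7][cH:5][c:9]2CC2OCCO2)cc1`. Here N6-C9 forms and N7-C5 forms, and the product is `Fc1ccc(-n2nncc2CC2OCCO2)cc1`, with the side-chain carbon bonded to the nitrogen that holds the fluorophenyl ring.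

How far have the new bonds come at each transition state? How high is each barrier from the shared starting point? And how do the two paths stand against each other?

For the bond progress and the charges in this account, charges are IAO charges and bond orders are Wiberg bond orders in the IAO basis, at B3LYP-D3(BJ)/def2-SVP. Take the terminal nitrogen path. There, N6-C5 has covered 21% of the way to its product bond order at the transition state of the substituted carbon at terminal nitrogen path, and N7-C9 has covered 23% of the way to its product bond order. Which of its two new bonds has come further? N7-C9 and N6-C5 are about equally far along at the transition state of the substituted carbon at terminal nitrogen path. Now the other pairing of the ends. Here N6-C9 has covered 20% of the way to its product bond order at the transition state of the substituted carbon at substituted nitrogen path, and N7-C5 has covered 26% of the way to its product bond order.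

That brings us to the energies. The level is ωB97M-V/def2-TZVP//B3LYP-D3(BJ)/def2-SVP in the gas phase, the energies are given in electronic energy and a barrier is counted from the separated molecules, unless something else is named. Both barriers count from the same pair of separated molecules: from the substituted carbon at substituted nitrogen path to the substituted carbon at terminal nitrogen path the barrier in electronic energy above the separated molecules at ωB97M-V/def2-TZVP//B3LYP-D3(BJ)/def2-SVP in the gas phase goes up by 2.0 kcal/mol, from 18.4 kcal/mol to 20.4 kcal/mol. Set against those two barriers, the substituted carbon at substituted nitrogen path is favoured over the substituted carbon at terminal nitrogen path, of the paths computed.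

Where on the way do the transition states stand? The transition state is early in both paths. And the finished products? The reaction energy in electronic energy between the separate, relaxed molecules of the two sides at ωB97M-V/def2-TZVP//B3LYP-D3(BJ)/def2-SVP in the gas phase on the substituted carbon at terminal nitrogen path, -73.4 kcal/mol, is higher than that on the substituted carbon at substituted nitrogen path, -74.7 kcal/mol.

What sets the two transition states apart? Start with the azide ends, N6 and N7: the two paths are about the same in the charge on N6 and the charge on N7, all at the transition state. Then come the alkyne carbons, where the calculation shows C5 with a charge of -0.19 e at the transition state of the substituted carbon at terminal nitrogen path beside C9 with a charge of -0.03 e. The other path shows C5 with a charge of -0.22 e at the transition state of the substituted carbon at substituted nitrogen path beside C9 with a charge of 0.00 e.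

The method behind the geometries has its own pair of barriers: the barrier in electronic energy above the separated molecules at B3LYP-D3(BJ)/def2-SVP in the gas phase on the substituted carbon at terminal nitrogen path, 14.8 kcal/mol, is higher than that on the substituted carbon at substituted nitrogen path, 11.5 kcal/mol.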